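`CC(=O)[C@H:9]1[CH:4]=[CH:1][CH2:6][S@@:8](=O)[O:3]1`

Exam question: follow the step below along its path, from the ring to the open chain, and give its barrier and the place of its transition state.

Answer. The ring of atoms in which the bonds change has six members, C9, C4, C1, C6, S8 and O3, and the step as drawn is `CC(=O)[C@H:9]1[CH:4]=[CH:1][CH2:6][S@@:8](=O)[O:3]1>>CC(=O)/[CH:9]=[CH:4]\[CH:1]=[CH2:6].O=[S:8]=[O:3]`. The step drawn here, read from left to right, is a retro-hetero-Diels-Alder loss of sulfur dioxide from a sultine to a diene.

In the reactant, C9 is bonded to O3 and carries the non-reacting carbonyl group, C6 is the methylene carbon bonded to S8, and S8 carries a second oxygen beside O3. The ring's double bond joins C4 and C1. Two bonds break: C6-S8 and C9-O3. The ring then gives two molecules, the diene `[CH2:6]=[CH:1]/[CH:4]=[CH:9]\C(C)=O` and sulfur dioxide `O=[S:8]=[O:3]`. The same hydrogens stand on C9, C4, C1 and C6 on both sides of the arrow. In the drawing, C4-C9 rises to a double bond, C6-C1 rises to a double bond, and C1-C4 drops to a single bond. O3-S8 rises to a double bond in the sulfur dioxide. The transition state has the shape exo and s-cis, with the oxygen of the non-reacting carbonyl group on C9 on the same side of its bond to C9 as the forming double bond C4-C9.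

The path can now be followed. Energies are given in electronic energy at B3LYP-D3(BJ)/def2-SVP in the gas phase, unless something else is named, and a barrier is counted from the minimum at the reactant end of the path. Bond orders are Wiberg bond orders in the IAO basis.

The atoms to look at are S8, bonded to C6, and O3, bonded to C9. 1% into the stretch of the path in which the bonds change, the electronic energy at B3LYP-D3(BJ)/def2-SVP in the gas phase stands at 3.1 kcal/mol above the minimum at the reactant end of the path; C6-S8 is 1.99 Å long (bond order 0.77), C9-O3 is 1.48 Å long (0.88). Along the path the bonds change in one stage.

Where does the transition state lie? The transition state lies at 39% of the stretch of the path in which the bonds change. How high does it stand? The calculation finds a barrier of 19.7 kcal/mol in electronic energy above the minimum at the reactant end of the path at B3LYP-D3(BJ)/def2-SVP in the gas phase. Beside it stands a barrier of 26.4 kcal/mol in electronic energy above the minimum at the reactant end of the path at ωB97M-V/def2-TZVP//B3LYP-D3(BJ)/def2-SVP in the gas phase.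

How far have the two breaking bonds changed at the transition state? The two breaking bonds have made 54% of their change in bond order at the transition state, on average: by that measure (under 40% early, over 60% late) it is central; where it lies on the way, in per cent of the stretch, is another measure.

Beyond the transition state, S8 and O3 are again the atoms to look at. How long are C6-S8 and C9-O3 there? 52% into the stretch of the path in which the bonds change, the electronic energy at B3LYP-D3(BJ)/def2-SVP in the gas phase stands at 18.0 kcal/mol above the minimum at the reactant end of the path; C6-S8 is 2.38 Å long (bond order 0.30), C9-O3 is 2.15 Å long (0.21). At 52% of that stretch the path is not yet at its end: the energy there lies 12.8 kcal/mol above the minimum at the product end of the path. The whole step shows a reaction energy in electronic energy between the minima at the two ends of the path at B3LYP-D3(BJ)/def2-SVP in the gas phase that comes to 5.2 kcal/mol.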